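Reaction as drawn: `c1coc([C:5](c2ncco2)=[CH:7][CH2:9][N:1]=[N+:2]=[N-:3])n1>>c1coc([C:5](c2ncco2)([N:3]=[N+:2]=[N-:1])[CH:7]=[CH2:9])n1`. C5 carries two oxazole rings, each joined to C5 through the ring carbon that lies between the ring oxygen and the ring nitrogen. Each oxazole is a five-membered ring of three carbons, one oxygen and one nitrogen. C5 has no hydrogen, and its remaining bond is the double bond to C7. C7 carries one hydrogen and links C5 to C9. C9 is a methylene carbon with two hydrogens, and it also holds the azide through N1. In that azide chain, N2 is the central atom with the formal plus charge, and N3 is the outer atom with the formal minus charge. The two rings sit on C5 alone, at one end of the three-carbon chain, and the azide sits on C9 at the other end. As drawn, from left to right, this step is a [3,3]-sigmatropic shift of an allylic azide (Winstein rearrangement). The new bond is N3-C5, which forms between the outer azide nitrogen and the ring-bearing carbon. N1-C9 breaks. C7-C5 drops to a single bond, and C9-C7 rises to a double bond. In the product, C5 has four single bonds: to N3, to C7 and to the two rings. C7 and C9 now make a vinyl group on C5, and N1 is the outer azide atom with the formal minus charge. On geometries from B3LYP-D3(BJ)/def2-SVP throughout: electronic energies in the gas phase, with barriers from the reactant at its lowest located minimum. At B3LYP/def2-SVP this step's barrier is 30.0 kcal/mol, at B3LYP-D3(BJ)/def2-SVP 27.2 kcal/mol: a move by -2.8 kcal/mol. Its class, 71 steps computed alike, has a median of -2.7 kcal/mol for that change, with eight of ten from -3.1 kcal/mol to -2.0 kcal/mol: this step lies inside that span. Take the barrier at B3LYP/def2-SVP of a next step computed alike and add the median of its class; the barrier at B3LYP-D3(BJ)/def2-SVP should lie within 0.7 kcal/mol of that: it held in eight of ten or more of these steps. With nothing added this step's barriers at B3LYP/def2-SVP and at B3LYP-D3(BJ)/def2-SVP lie 2.8 kcal/mol apart; the sum with the median, 27.3 kcal/mol, is 0.1 kcal/mol off, within the allowance. The 71 steps counted include this step.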